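Every bond of these molecules survives the step, and each atom keeps its neighbours from start to end. In each the step is a rotation about the bond from carbon to nitrogen in a tertiary amide. The carbonyl carbon keeps its oxygen and its outer substituent, the nitrogen keeps its pair of carbon neighbours, and those neighbours exchange places relative to the oxygen. OrbMol v2 (a neural network potential) yielded both geometries and energies.

Case A is `[C:4](=O)(O)[CH2:1][N:6]([C:3](=[O:5])c1c(ccc2c(C(F)(F)F)c(OC)ccc21)OCc1ccccc1)[CH3:2]`. Its carbonyl carbon C3 carries O5 and a naphthalene ring, joined at the position beside a benzyloxy group; the far ring holds methoxy and trifluoromethyl groups. N6 carries the methyl carbon C2 and the methylene carbon C1, and C1-C4 leads to a carboxylic acid. In the first minimum C2 of case A stands on the side of O5, and in the second minimum C1 does. The group joined through C1-C4 of case A turns as well. C3-N6 of case A is 1.37 Å in the first minimum, 1.44 Å in the transition structure and 1.36 Å in the second minimum.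

Case B is `c1(ccnc(N[C@@H]2CC[CH2:9][N:7]([CH2:8]2)[C:11]([c:10]2nccs2)=[O:12])n1)-n1cc(nc1-c1ccccc1)C`. Here C11 bears O12 and the thiazole carbon C10, and N7 sits in a piperidine ring. Of its ring neighbours, C8 adjoins the ring carbon that holds the amino link to a pyrimidine, and C9 continues along the unsubstituted stretch of the ring; the pyrimidine in turn carries an imidazole with phenyl and methyl groups. In the first minimum C9 of case B stands on the side of O12, and in the second minimum C8 does. A turn about C11-C10 of case B comes with the motion. At the saddle point C11-N7 of case B comes to 1.43 Å; it is 1.36 Å in the first minimum and 1.35 Å in the second minimum.

Case C is `s1cc(cc1)C1C[C@@H]2[CH2:16][N:13]([CH2:14][C@@H]2C=1)[C:17](/[CH:18]=C/c1cc2c(nc1)NC(OC2)=O)=[O:15]`. C17 bears O15 and the alkene carbon C18, whose double bond leads to a pyridine fused to a cyclic carbamate. N13 lies in a pyrrolidine ring, flanked by the methylene carbons C14 and C16, and that ring is fused to a cyclopentene bearing a thiophene. C16 and C14 of case C trade places: C16 is on the side of O15 in the first minimum, C14 in the second minimum. C18-C17 of case C turns as well on the way. C17-N13 of case C reads 1.44 Å in the transition structure, against 1.36 Å in the first minimum and 1.36 Å in the second minimum.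

OrbMol v2 aims to copy ωB97M-V in def2-TZVPD. In all of these molecules the carbonyl carbon is attached to an unsaturated carbon: a naphthalene ring carbon, a thiazole carbon or an alkene carbon. The nitrogen is open-chain in case A and part of a ring in case B and case C. How do the barriers of these molecules rank? Energies are gas-phase electronic energy, measured from the first minimum.

The computed paths give a 21.9 kcal/mol barrier for case A and a climb of 16.5 kcal/mol to the saddle point for case B. The remaining path gives a climb of 11.5 kcal/mol to the saddle point for case C. One starting conformer of each molecule was followed. The second minimum of case A sits 1.7 kcal/mol above the first. The barriers rise in the order case C, case B, case A. The end minus the start of case B comes to 0.9 kcal/mol, and the two count as level. One way over the top was located per molecule, and others may exist. The end of case C lies 1.1 kcal/mol above the start. These are different molecules, so a gap in barrier need not come from the axis alone.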